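How close can a chemist come to the barrier and the transition state of this step from the drawn structures alone?

Let us begin with what the forecaster could see, and what not. It had the structures, the bonds that change, the level, the medium and the question, and it saw no number from the calculation. The reaction in front of it was `C1CC1[N+:5](=[CH2:4])[O-:2].C[C:1]#[C:7]c1ccoc1>>C[C:1]1=[C:7](c2ccoc2)[O:2][N:5](C2CC2)[CH2:4]1`.

As drawn, from left to right, this step is a 1,3-dipolar cycloaddition of a nitrone to an alkyne. Partner A is `[CH2:4]=[N+:5]([O-:2])C1CC1`, which bears O2, C4 and N5, and partner B is `C[C:1]#[C:7]c1ccoc1`, which bears C1 and C7.

Read the drawing with me. In partner A, C4 is a methylene end joined by a double bond to N5, and N5 also carries O2 and a cyclopropyl group. N5 bears the formal positive charge and O2 the formal negative one. In partner B, C1 and C7 share a triple bond; C1 carries a methyl group and C7 a furyl ring. The step joins C4 to C1 and O2 to C7, so two bonds form and a five-membered ring closes. In the product as drawn, C1-C7 is a double bond and C4-N5 a single bond.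

What would a forecaster make of this? The forecaster reasoned that the barrier would be set mainly by the cost of bending the linear alkyne and pyramidalising the nitrone carbon. That cost should be offset by the gain from the two forming bonds. The forecaster reasoned that an internal alkyne would bend reluctantly. For the lengths, the forecaster thought that the unsubstituted C4 would be small and reactive. It reasoned that the furyl ring could stabilise charge developing at C7, which would leave the oxygen end of the dipole trailing. It expected both new bonds to be still long at the transition state, with O2-C7 clearly the longer of the two. The forecaster argued that the strongly exothermic conversion of a triple bond into a ring would place the transition state centrally, roughly midway along the path.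

Now to the calculation, one item at a time. The path runs in one stage. The optimised transition state has a C4-C1 distance of 2.12 Å at the transition state. The forecast of 2.18 Å for C4-C1 came out 0.06 Å too long, which counts as a hit. On the other side of the ring-to-be, the calculation locates an O2-C7 distance of 2.21 Å. The forecast of 2.32 Å for O2-C7 came out 0.11 Å too long, which counts as a hit. For scale, the finished ring has a C4-C1 distance of 1.51 Å at the product end of the path and an O2-C7 distance of 1.38 Å.

How far have the bonds come at that point? Here charges are IAO charges and bond orders are Wiberg bond orders in the IAO basis, at B3LYP-D3(BJ)/def2-SVP. Side by side, the bond order of O2-C7 at the transition state, 0.28, is smaller than that of C4-C1, 0.38. The bonds that were already there stand at a C4-N5 bond order of 1.37 at the transition state, a C1-C7 bond order of 2.34 and an N5-O2 bond order of 1.23. In terms of progress, C4-C1 has made 38% of its change in bond order, while O2-C7 has made 27% of its change in bond order. On average the two forming bonds stand at 33% of their change in bond order, and the calculation reports a synchronicity of 0.84 at the transition state. The blind forecast that the transition state would be central does not hold: this is an early transition state.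

Next come the frontier orbitals of the separate partners. Partner A has the HOMO of partner A at -6.1 eV at B3LYP-D3(BJ)/def2-SVP and the LUMO of partner A at -0.7 eV at B3LYP-D3(BJ)/def2-SVP. Partner B has the HOMO of partner B at -6.1 eV at B3LYP-D3(BJ)/def2-SVP and the LUMO of partner B at -0.3 eV at B3LYP-D3(BJ)/def2-SVP. Across the two pairings, the gap from the HOMO of partner B to the LUMO of partner A at B3LYP-D3(BJ)/def2-SVP, 5.3 eV, is smaller than the gap from the HOMO of partner A to the LUMO of partner B at B3LYP-D3(BJ)/def2-SVP, 5.9 eV.

That brings us to the energies. For these, unless the sentence names something else, read every energy as electronic energy at ωB97X-D/def2-TZVP on geometries from B3LYP-D3(BJ)/def2-SVP in the gas phase and every barrier as measured from the separated molecules. The step as a whole comes out at a -46.9 kcal/mol reaction energy in electronic energy between the separate, relaxed molecules of the two sides at ωB97X-D/def2-TZVP//B3LYP-D3(BJ)/def2-SVP in the gas phase. The climb can be split into the cost of distorting each partner and what the two return to each other. The 12.9 kcal/mol of electronic energy to distort partner A, the 13.0 kcal/mol of electronic energy to distort partner B and the electronic interaction energy of -16.4 kcal/mol between them add up to the barrier of 9.5 kcal/mol in electronic energy above the separated molecules at B3LYP-D3(BJ)/def2-SVP in the gas phase. The final figure for this step is a barrier of 16.7 kcal/mol in electronic energy above the separated molecules at ωB97X-D/def2-TZVP//B3LYP-D3(BJ)/def2-SVP in the gas phase. The blind forecast of 17.5 kcal/mol for the barrier in electronic energy above the separated molecules at ωB97X-D/def2-TZVP//B3LYP-D3(BJ)/def2-SVP in the gas phase came out 0.8 kcal/mol too high, which counts as a hit.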